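Which bonds have to be made and broken to turn the four-membered ring on the left of `N#Cc1ccc([C@@:4]2(c3ccccc3)[CH2:6][C:3](=O)[O:2]2)cc1>>N#Cc1ccc([C:4](c2ccccc2)=[O:2])cc1.O=[C:3]=[CH2:6]` into the two molecules on the right?

As drawn, from left to right, this step is a [2+2] cycloreversion of a beta-lactone to a ketene and a carbonyl compound.

Two bonds have to be broken, C6-C4 and O2-C3, and C6-C3 and C4-O2 each rise to a double bond, starting from single bonds already present in the ring. No bond forms between atoms that are unconnected in the reactant.

The reactant `N#Cc1ccc([C@@:4]2(c3ccccc3)[CH2:6][C:3](=O)[O:2]2)cc1` has a ring of four atoms, running C4, C6, C3, O2 and back to C4. C4 is a stereocentre with four different neighbours: O2, C6, an unsubstituted phenyl ring and a second phenyl ring that carries a cyano group para to C4. C6 is a methylene carbon with two hydrogens, bonded to C4 and C3. C3 is the carbonyl carbon of the lactone: it bears an exocyclic oxygen by a double bond and is singly bonded to C6 and O2. O2 is the ring oxygen, bonded to C3 and C4.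

The two bonds that break are opposite edges of the ring and share no atom, and each ring atom stands in one breaking bond and one bond that rises to a double bond. No bond of the aryl rings or of the cyano group changes.

The new molecules are `N#Cc1ccc([C:4](=[O:2])c2ccccc2)cc1`, a diaryl ketone whose carbonyl carbon C4 is no longer a stereocentre, and `[CH2:6]=[C:3]=O`, the ketene, in which C3 keeps the exocyclic oxygen and C6 keeps its two hydrogens.

Counted from the reactant at its lowest located minimum: electronic energies, gas phase, geometries from B3LYP-D3(BJ)/def2-SVP throughout.

From B3LYP-D3(BJ)/def2-SVP to B3LYP-D3(BJ)/def2-TZVP this step's barrier goes from 42.2 kcal/mol to 40.3 kcal/mol: by -1.9 kcal/mol.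

In its class, 161 steps computed alike, the same change comes to -2.7 kcal/mol in the median and to between -3.6 kcal/mol and -2.3 kcal/mol in eight of ten: this step lies over the upper end of that span.

Add the class's median to a barrier at B3LYP-D3(BJ)/def2-SVP: in eight of ten or more of these steps the sum lay within 0.9 kcal/mol of the barrier at B3LYP-D3(BJ)/def2-TZVP; on a next step of the class allow for as much.

Tried on this step: 39.5 kcal/mol expected, 40.3 kcal/mol found at B3LYP-D3(BJ)/def2-TZVP: off by 0.8 kcal/mol, inside the allowance. This step's barrier is better taken from ωB97M-V/def2-TZVP, which on the same geometries gives 51.6 kcal/mol.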